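`COC(=O)[c:8]1[n:1][cH:7][cH:11][n:6][n:2]1.C[C:3](C=O)=[CH2:5]`

Bonds to make: C8-C5 and C11-C3, and the step that makes them is `COC(=O)[c:8]1[n:1][cH:7][cH:11][n:6][n:2]1.C[C:3](C=O)=[CH2:5]>>COC(=O)[C@:8]12[N:1]=[CH:7][C@H:11]([N:6]=[N:2]1)[C@:3](C)(C=O)[CH2:5]2`. The step drawn here, read from left to right, is a Diels-Alder reaction of an azine with an alkene. Bonds to break as drawn: none, so two bonds form and everything else is a change of bond order. Note the pieces. The azine `COC(=O)[c:8]1[n:1][cH:7][cH:11][n:6][n:2]1` is a six-membered ring running C8, N1, C7, C11, N6, N2 and back to C8, with three ring nitrogens and three ring carbons. C8 sits between N1 and N2 and carries the methyl ester group. C7 and C11 are neighbours, and each carries one hydrogen. The alkene `[CH2:5]=[C:3](C)C=O` has its double bond between C3 and C5. C5 is a bare methylene end; C3 carries a methyl group and a formyl group.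

Pairing, as drawn: the methylene end C5 goes onto C8, the ring carbon with the ester group, and the substituted end C3 goes onto C11, the ring carbon with a hydrogen. C8 and C11 are three ring bonds apart in either direction around the ring, so the alkene spans the ring across its opposite corners.

Bookkeeping inside the ring: C8-N1, C8-N2, N6-C11 and C7-C11 each drop to a single bond. N2-N6 rises to a double bond, and N1-C7 rises to a double bond. In the alkene, C5-C3 drops to a single bond.

The product `COC(=O)[C@:8]12[CH2:5][C@@:3](C)(C=O)[C@H:11]([CH:7]=[N:1]1)[N:6]=[N:2]2` has C8 and C11 as bridgeheads, linked by three two-atom bridges: N1 and C7, N2 and N6, C5 and C3. Neighbours to keep straight: C8 now holds the ester group, N1, N2 and C5. C11 holds its hydrogen, C7, N6 and C3. C3 holds the methyl group, the formyl group, C5 and C11. C5 stays a methylene, now between C8 and C3. The ester group and the formyl group come through the step unchanged as drawn.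

Where on the path between these two structures does the saddle point lie?

A bond's progress is the share made of its change in Wiberg bond order from end to end of the path; the energies, electronic, in the gas phase, at B3LYP-D3(BJ)/def2-SVP, count from the complex of the two partners. 23.7 kcal/mol up to the saddle point, -2.3 kcal/mol from end to end of the path. At the saddle point C8-C5 measures 2.03 Å (bond order 0.46) and C11-C3 measures 2.20 Å (bond order 0.35). At the saddle point the two forming bonds have come 43% of their way on the mean; its class, 422 steps computed alike, has a median of 42%, with eight of ten from 39% to 45%: this step lies inside that span. These steps split at their median reaction energy, -5.7 kcal/mol: the more downhill half has its saddle points at a median of 41%, the other half at 44%: in this class the bonds have come less far at the saddle points of the more downhill steps; this step is of the less downhill half. The 167 classes computed alike, cut in three by their median reaction energies: in the most downhill third (-107.9 kcal/mol to -35.0 kcal/mol) the classes' saddle points lie at a median of 26%, in the middle third at 39%, in the third at the uphill end (-7.8 kcal/mol to +38.4 kcal/mol) at 51%; this step's class, at -5.7 kcal/mol, is of the last third; for related steps textbooks know this direction, the more downhill the earlier the saddle point, as the Hammond postulate. Eight of ten or more of the steps of this step's class keep within 3 points of its median; allow for as much on a next step of the class; less far the more downhill that next step is. For steps of this kind the more reliable ωB97M-V/def2-TZVP puts the reaction energy about 6 kcal/mol lower than B3LYP-D3(BJ)/def2-SVP does, which would make it about -8 kcal/mol for this step. At ωB97M-V/def2-TZVP the median reaction energy for this step's class would be about -12 kcal/mol in place of -5.7 kcal/mol.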